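Put yourself in the seat of somebody who has the two drawn structures and nothing else. The forecaster thought at once of a ring closure in which a four-carbon chain meets a double bond. Before we hear the rest, let me fix the names: partner A is `[CH2:5]=[CH:7]/[CH:8]=[CH:2]/C1CC1`, which bears C2, C5, C7 and C8, and partner B is `O=C1[CH:1]=[CH:3]C(=O)O1`, which bears C1 and C3. You can read the bookkeeping off the drawings. C5-C1 forms and C2-C3 forms, so a new ring of six atoms closes. C5 is the open methylene end of the chain, and C2 carries the cyclopropyl group. C1 and C3 are the two ring carbons of the anhydride that stand between its carbonyl groups.

What did the forecaster make of the cyclopropyl group? The forecaster reasoned that it would feed electron density into the chain and weight the frontier orbital toward C5. It also expected the group to take up room next to C2. From both points the forecaster concluded that C5-C1 should be the shorter contact at the saddle point and that C2-C3 should stay longer. As for the height of the climb, the forecaster argued that the donating group would meet an electron-hungry partner, so the barrier was expected to lie below that of the plain parent chain. And where on the way would the saddle point lie? The forecaster thought that the new bonds would still be long there and that the reaction would release energy, so it expected an early transition state.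

Now to the calculation, and geometry comes ahead of energy. Take the methylene end, where the optimised saddle point has C5-C1 measuring 2.14 Å at the transition state. On that distance, the forecast of 2.20 Å for C5-C1 came out 0.06 Å too long, which counts as a hit. Then look at the substituted end, and you find C2-C3 measuring 2.36 Å. The forecast of 2.40 Å for C2-C3 came out 0.04 Å too long, which counts as a hit.

How far have the bonds come by then? You need a convention for that question: by bond order is meant the Wiberg bond order in the IAO basis, by charge the IAO charge, at B3LYP-D3(BJ)/def2-SVP. With it in hand, C5-C1 has made 40% of its change in bond order at the transition state, and C2-C3 has made 28% of its change in bond order. Averaged over the pair, the two forming bonds have made 34% of their change in bond order on average. Regarding the place of the saddle point along the way, the blind forecast that the transition state would be early holds: the transition state is early. Does charge move between the two molecules at this point? It does: partner A has given up 0.23 e of charge at the transition state, and partner B has taken up 0.23 e of charge at the transition state.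

That leaves the energy, and here too a convention has to be set: barriers are counted from the separated molecules; unless something else is named they are given in electronic energy, in the gas phase, at ωB97M-V/def2-TZVP//B3LYP-D3(BJ)/def2-SVP. How much does the answer depend on the method? You can judge for yourself, for keeping the structures of the saddle point and of the minima on both sides as B3LYP-D3(BJ)/def2-SVP gave them, the barrier in electronic energy above the separated molecules in the gas phase is 3.4 kcal/mol at B3LYP-D3(BJ)/def2-SVP, 9.7 kcal/mol at M06-2X/def2-TZVP, 9.5 kcal/mol at ωB97X-D/6-311+G(d,p), 7.3 kcal/mol at ωB97X-D/def2-SVP and 10.4 kcal/mol at ωB97M-V/def2-TZVP. The final entry of that series is the one to hold against the estimate: the blind forecast of 13.5 kcal/mol for the barrier in electronic energy above the separated molecules at ωB97M-V/def2-TZVP//B3LYP-D3(BJ)/def2-SVP in the gas phase came out 3.1 kcal/mol too high.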